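We start at the board with the step as drawn: `FC(F)(F)/[C:1]([CH3:8])=[CH:11]/[CH:6]=[CH:2]\[CH:10]=[CH:4]\F>>FC(F)(F)[C:1](=[CH2:8])/[CH:11]=[CH:6]\[CH:2]=[CH:10]/[CH2:4]F`. The forecaster thought at once of a hydrogen on the move: H8 would leave the methyl carbon C8 and travel along the conjugated chain to C4. As drawn, from left to right, this step is a [1,7]-sigmatropic hydrogen shift.

Let us read the chain off the drawing. C8 is bonded to C1, which also bears the trifluoromethyl group, and C4 at the other end bears the fluorine. Between them run C11, C6, C2 and C10. The H8-C8 bond breaks and the H8-C4 bond forms. C1-C11, C6-C2 and C10-C4 each drop to a single bond, while C8-C1, C11-C6 and C2-C10 each rise to a double bond.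

The forecaster reasoned that the triene would have to coil into a helix for H8 to bridge the two ends. It reasoned that this coiling would add to the barrier. The forecaster judged that the step would cost energy on balance, with the fluorine ending up on a saturated carbon and a terminal methylene appearing at C8. H8 should sit roughly midway between C8 and C4, with H8-C4 a little shorter than H8-C8. The forecaster concluded that the transition state would be central.

Now we go to the calculation. Here we fix the convention: energies are given in electronic energy at ωB97X-D/def2-TZVP//B3LYP-D3(BJ)/def2-SVP in the gas phase, unless something else is named, and a barrier is counted from the reactant at its lowest located minimum. The climb to the saddle point comes out as a barrier in electronic energy above the reactant at its lowest located minimum at ωB97X-D/def2-TZVP//B3LYP-D3(BJ)/def2-SVP in the gas phase that comes to 30.5 kcal/mol. The blind forecast of 27.0 kcal/mol for the barrier in electronic energy above the reactant at its lowest located minimum at ωB97X-D/def2-TZVP//B3LYP-D3(BJ)/def2-SVP in the gas phase lies 3.5 kcal/mol under the calculated value. For the step as a whole we have a reaction energy of 10.9 kcal/mol in electronic energy between the separate, relaxed molecules of the two sides at ωB97X-D/def2-TZVP//B3LYP-D3(BJ)/def2-SVP in the gas phase.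

Next we look at H8 and its two carbons. We begin with the bond that breaks, where the calculation has an H8-C8 distance of 1.10 Å at the reactant end of the path. The optimised saddle point has an H8-C8 distance of 1.38 Å at the transition state. The forecast of 1.47 Å for H8-C8 is 0.09 Å longer than the calculated value and counts as a hit. On the receiving carbon we find an H8-C4 distance of 1.34 Å. The forecast of 1.43 Å for H8-C4 is 0.09 Å longer than the calculated value and counts as a hit. The finished bond has an H8-C4 distance of 1.11 Å at the product end of the path. Side by side at the saddle point, H8-C8 at the transition state, 1.38 Å, is longer than H8-C4, 1.34 Å.

Let us turn to the electrons, and by bond order is meant the Wiberg bond order in the IAO basis, by charge the IAO charge, at B3LYP-D3(BJ)/def2-SVP. The two bonds to the migrating hydrogen show a bond order of 0.43 for H8-C8 at the transition state and a bond order of 0.47 for H8-C4. Along the chain we write down a bond order of 1.36 for C8-C1, a bond order of 1.45 for C11-C6 and a bond order of 1.49 for C2-C10. The remaining three links carry a bond order of 1.38 for C1-C11, a bond order of 1.38 for C6-C2 and a bond order of 1.29 for C10-C4.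

We write the charges up atom by atom. The migrating hydrogen has a charge of 0.14 e on H8 at the reactant end of the path beside a charge of 0.15 e on H8 at the transition state. The methyl carbon has a charge of -0.39 e on C8 at the reactant end of the path beside a charge of -0.32 e on C8 at the transition state. The carbon bearing fluorine has a charge of 0.17 e on C4 at the reactant end of the path beside a charge of 0.12 e on C4 at the transition state.

How far have the two bonds to H8 come? H8-C8 stands at 54% of its change in bond order, and H8-C4 stands at 51% of its change in bond order. On average the two forming and breaking bonds stand at 53% of their change in bond order. At the transition state, H8-C8 and H8-C4 are about equally far along. Along the path the bonds change in one stage. The blind forecast that the transition state would be central holds: the transition state is central.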